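In `C[C@:8]12C[C@H](C3CCC3)[C@H:6]([CH:9]=[N:5]1)[N:3]=[N:7]2>>C[C:8]1=[N:5][CH:9]=[CH:6][C@@H](C2CCC2)C1.[N:3]#[N:7]`, a methyl group sits on C8 and a hydrogen on C6, a methylene group stands next to C8, and the carbon next to C6 carries a cyclobutyl group. The step drawn here, read from left to right, is a retro-Diels-Alder loss of dinitrogen from the bicyclic adduct of an azine and an alkene.

What is the skeleton of the reactant? C8 and C6 are its two bridgeheads, and three bridges of two atoms each join them. One bridge is N7 and N3, drawn with a double bond between them. A second is N5 and C9, also drawn with a double bond, and C9 bears a hydrogen. The third is the methylene group and the carbon with the cyclobutyl group. Any two of these bridges, with the bridgeheads, close a six-membered ring, so the skeleton holds three such rings.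

What does each bridgehead bear? C8 has four neighbours and no hydrogen: the methyl group, the methylene group, N5 and N7. C6 has C9, N3, the carbon with the cyclobutyl group, and its hydrogen.

Which bonds break? There are two, C8-N7 and N3-C6, and they are the two bonds that tie the nitrogen bridge to the bridgeheads.

Which bonds change their order? N7-N3 rises to a triple bond. C8-N5 rises to a double bond, C9-N5 drops to a single bond, and C6-C9 rises to a double bond.

What stands on the right? One product is dinitrogen, `N#N`. The other, `C[C:8]1=[N:5][CH:9]=[CH:6][C@@H](C2CCC2)C1`, has a single six-membered ring with one nitrogen, N5. C8 now bears the methyl group and a double bond to N5, and C6 bears its hydrogen and a double bond to C9. The stereocentres drawn at C8 and C6 are gone, and the one at the carbon with the cyclobutyl group remains.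

In this class one molecule passes through the saddle point; level, geometries and harmonic frequencies: B3LYP-D3(BJ)/def2-SVP; an ideal gas, 298.15 K, 1 atm; barriers count from the reactant at its lowest located minimum. Added here are the changes in zero-point energy and thermal enthalpy and the entropy term, which is minus the temperature times the change in entropy. The barrier goes from 7.2 kcal/mol in electronic energy to 5.0 kcal/mol in free energy: by -2.2 kcal/mol. One molecule keeps its translation and nearly all its rotation: the entropy term alone comes to -0.6 kcal/mol. 214 reactions of the class are counted: their median correction is -2.2 kcal/mol, and four of five run from -2.4 kcal/mol to -1.9 kcal/mol; here it lies inside that range. Taking 2.2 kcal/mol off the electronic barrier of each of these reactions gave the one in free energy to within 0.3 kcal/mol in at least four cases in five: the margin to keep. 7.2 kcal/mol less 2.2 kcal/mol leaves 5.0 kcal/mol; computed: 5.0 kcal/mol; the gap, 0.0 kcal/mol, lies inside the margin.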